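Let us put the step on the board and read it slowly: `[O-][N+](=O)c1c([c:1]c(c(Br)c1)OC[CH:4]=[CH2:9])[C@H]1S(=O)(C[C@H](C(C)(C)C)CS1(=O)=O)=O>>C(C)(C)(C)[C@H]1CS([C@H](c2[c:1]3c(OC[CH:4][CH2:9]3)c(cc2[N+]([O-])=O)Br)S(C1)(=O)=O)(=O)=O`. We look at the aryl ring of the reactant. C1 is the radical carbon, and it carries no hydrogen. One ring neighbour of C1 bears the allyl group through an oxygen atom. The other ring neighbour bears a ring with two sulfonyl groups, attached through the carbon between them, and that ring also holds a tert-butyl group. The bromine and the nitro group stand on other ring carbons, neither of them next to C1. On the allyl group, the oxygen holds a methylene, and that methylene holds C4, which is double-bonded to the terminal carbon C9.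

The drawing shows an attack of an aryl radical on an allyl group that makes a six-membered ring.

Comparing the two sides, we see that C9-C1 forms and C9-C4 becomes a single bond. In the product, C4 is the radical carbon, and the oxygen and its methylene belong to the new ring.

Now we ask two things of the transition state. How far apart are C9 and C1 there? And how long is C9-C4 there? At the saddle point we find C9-C1 at 2.28 Å in the transition structure, alongside C9-C4 at 1.35 Å in the transition state. We write the two drawn sides next to these values. The reactant has C9-C4 measuring 1.32 Å at the path's reactant end. The product has C9-C4 measuring 1.48 Å at the product end and C9-C1 at 1.51 Å at the end of the path.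

What does this step cost us, and where does it finish? For the energies, the scale is gas-phase electronic energy, from the reactant-side minimum. OrbMol v2 (a neural network potential) produced the structures and energies. The calculation puts the step at a barrier of 8.1 kcal/mol. For the product side, we write down a reaction energy of -37.6 kcal/mol, between the two end minima. One initial conformer lies behind the barrier. The potential approximates ωB97M-V/def2-TZVPD.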